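Student: How close can somebody come to the transition state of this cycloaddition with only the drawn structures to go on?

Let us begin with what the forecaster could see. It had the two reacting molecules, the product, the list of bonds that change, and the method by which the answer would be obtained. It had no energy, no distance and no bond order from the calculation. To fix the names: partner A is `[O-:3][N+:8]#[C:2]Cl`, which bears C2, O3 and N8, and partner B is `CC(=O)[C:5]1=[CH:7]C(=O)C=CC1=O`, which bears C5 and C7. The whole step reads `Cl[C:2]#[N+:8][O-:3].CC(=O)[C:5]1=[CH:7]C(=O)C=CC1=O>>CC(=O)[C@@:5]12C(=O)C=CC(=O)[C@@H:7]1[O:3][N:8]=[C:2]2Cl`.

Reading the drawing is free to anyone. In partner A the atoms C2, N8 and O3 stand in a row, with a chlorine atom on C2, a formal positive charge on N8 and a formal negative charge on O3. In partner B the atoms C5 and C7 are joined by a double bond inside a six-membered ring that carries two ring carbonyl groups. C5 also bears an acetyl group, while C7 bears only a hydrogen. In the product C2-C5 forms and O3-C7 forms, so a new ring made of C2, N8, O3, C7 and C5 is fused onto the old one. C5 ends up with four carbon neighbours.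

Now the reasoning. The forecaster thought that the double bond of partner B, flanked by carbonyl groups and carrying the acetyl group, would be electron-poor. It mistook the carbon end of partner A for the nucleophilic end, which in a nitrile oxide such as this is the oxygen, and reasoned that this pairing should keep the barrier down. Against that, the forecaster argued that the acetyl group on C5 and the chlorine on C2 would get in each other's way near the new carbon-carbon bond. It also expected that bringing two fragments into order would add to a free energy counted from a complex. For the geometry, the forecaster pictured partner A as still close to linear at the saddle point, and it expected the ring of partner B to be bent out of shape at C5 and C7 only slightly. The forecaster reasoned that the heavily substituted C5 should stretch the carbon-carbon contact somewhat, and that the oxygen-carbon contact should come out at a similar length. It expected the carbon-carbon bond to be marginally the shorter of the two.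

Turn to the optimised saddle point, where the reacting atoms form a ring of five atoms and a carbonyl group is in the s-cis arrangement with the reacting double bond beside it. It has a single imaginary frequency of 356i cm-1. Take the carbon-carbon contact to begin with: the structure shows a C2-C5 distance of 2.28 Å at the transition state. On this distance, the forecast of 2.25 Å for C2-C5 is 0.03 Å shorter than the calculated value and counts as a hit. The oxygen-carbon contact comes next, and the same geometry has an O3-C7 distance of 2.21 Å. The forecast of 2.32 Å for O3-C7 is 0.11 Å longer than the calculated value and counts as a hit. The guess that the carbon-carbon bond would be marginally the shorter of the two does not hold, however, as O3-C7 is the shorter.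

How far have the bonds come at that point? A word on terms is needed here: by bond order is meant the Wiberg bond order in the IAO basis, by charge the IAO charge, at B3LYP-D3(BJ)/def2-SVP. With that settled, C2-C5 stands at 24% of its change in bond order at the transition state, and O3-C7 stands at 26% of its change in bond order. The calculation further finds that the two forming bonds have made 25% of their change in bond order on average. As to where the saddle point lies along the way, the blind forecast that the transition state would be early holds: this is an early transition state.

Last comes the height of the climb, and an energy needs its convention: what follows is free energy (harmonic, 1 M) at ωB97M-V/def2-TZVP on geometries from B3LYP-D3(BJ)/def2-SVP in the gas phase wherever nothing else is named, with each barrier counted from the complex of the two partners. The end of the path lies at a reaction energy in free energy (harmonic, 1 M) between the minima at the two ends of the path at ωB97M-V/def2-TZVP//B3LYP-D3(BJ)/def2-SVP in the gas phase that comes to -38.3 kcal/mol. For the climb itself the computed result is a barrier in free energy (harmonic, 1 M) above the complex of the two partners at ωB97M-V/def2-TZVP//B3LYP-D3(BJ)/def2-SVP in the gas phase that comes to 13.1 kcal/mol. Set against this number, the blind forecast of 17.0 kcal/mol for the barrier in free energy (harmonic, 1 M) above the complex of the two partners at ωB97M-V/def2-TZVP//B3LYP-D3(BJ)/def2-SVP in the gas phase lies 3.9 kcal/mol over the calculated value.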